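`C/[N+:9]([CH2-:4])=[CH:8]/C#N.FC(F)(F)[CH:6]=[CH2:5]`

As drawn, a cyano group sits on C8, a trifluoromethyl group on C6 and a methyl group on N9, while C4 and C5 carry hydrogens alone: `C/[N+:9]([CH2-:4])=[CH:8]/C#N.FC(F)(F)[CH:6]=[CH2:5]>>C[N:9]1[CH2:4][CH2:5][C@H:6](C(F)(F)F)[C@@H:8]1C#N`. As drawn, from left to right, this step is a 1,3-dipolar cycloaddition of an azomethine ylide to an alkene. The reacting core of the azomethine ylide is a chain of three atoms: C4, N9 and C8. C4 is a methylene end with a formal negative charge. N9 carries the formal positive charge, the methyl group, a single bond to C4 and a double bond to C8. C8 holds one hydrogen and the cyano group, and the drawing places that cyano group trans to the methyl group across the double bond. The alkene is a chain of three carbons: a terminal methylene, C5, is doubly bonded to C6, and C6 holds one hydrogen and the trifluoromethyl group. The carbon of that group stays outside the set of reacting atoms, as does the carbon of the cyano group. Two bonds form between the two molecules. C8-C6 joins the cyano-bearing carbon of the ylide to the trifluoromethyl-bearing carbon of the alkene, and C4-C5 joins the two methylene carbons. C6-C5 drops to a single bond, as does C8-N9. What is new in the product is a saturated five-membered ring of N9, C4, C5, C6 and C8, with the formal charges gone. N9 is now a neutral amine nitrogen bearing the methyl group, and C4 and C5 are neighbouring ring methylene groups. The cyano group on C8 and the trifluoromethyl group on C6 now stand on adjacent ring carbons, and both of these carbons are drawn as stereocentres with a defined configuration. Barriers from the complex of the two partners, in electronic energy, in the gas phase, on geometries optimised at B3LYP-D3(BJ)/def2-SVP. The path computed for this step runs through the exo saddle point. The two molecules first bind to a complex that lies 2.4 kcal/mol below them at B3LYP/def2-SVP; from the separated molecules the saddle point stands at 6.9 kcal/mol: the barriers here count from the complex, where the climb starts. Keep basis-set superposition in mind: with a double-zeta basis, partners that sit close use each other's basis functions, so the complex and the saddle point both come out a few kcal/mol too low relative to the separated molecules. 9.3 kcal/mol at B3LYP/def2-SVP, 6.2 kcal/mol at B3LYP-D3(BJ)/def2-SVP: this step's barrier moves by -3.1 kcal/mol between the two. The class's own record, 308 steps computed alike: a median move of -2.1 kcal/mol, eight of ten from -3.2 kcal/mol to -1.3 kcal/mol: this step lies inside that span. A next step of this class computed alike: its barrier at B3LYP/def2-SVP plus the class's median, give or take 1.1 kcal/mol, is what to expect at B3LYP-D3(BJ)/def2-SVP: it held in eight of ten or more of these steps. This step's own sum, 7.2 kcal/mol, misses its barrier at B3LYP-D3(BJ)/def2-SVP by 1.0 kcal/mol: within the allowance; taken as it is, the barrier at B3LYP/def2-SVP misses that at B3LYP-D3(BJ)/def2-SVP by 3.1 kcal/mol; this step is itself among the 308 steps counted.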